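The bonds to watch sit in this step: `[Pd+:1](<-[OH:6][B-:3]([c:4]1sccc1)(O)O)(<-[P:5](c1ccccc1)(c1ccccc1)c1ccccc1)[c:2]1nc(nc2c(csc12)[N+](=O)[O-])/C=C/c1ccc(cc1)F>>[Pd:1](<-[P:5](c1ccccc1)(c1ccccc1)c1ccccc1)([c:2]1nc(nc2c1scc2[N+]([O-])=O)/C=C/c1ccc(cc1)F)(<-[OH:6][B:3](O)O)[c:4]1cccs1`. The bond Pd1-C4 is completed, and C4-B3 is lost. What happens here is the transmetalation of an aryl boronate to palladium. Every figure in this note has one origin. The energies and geometries were produced by a neural network potential, OrbMol v2. Now to the drawing itself. Palladium holds the fused pyrimidine and thiophene system through C2, with a nitro group on the thiophene ring and a fluorostyryl arm on the pyrimidine ring. P5 belongs to triphenylphosphine. Boron carries the thienyl ring through C4, the hydroxyl O6 that also sits on palladium, and two further hydroxyl groups. At the start C4 is bound to B3 and already reaches the fourth site on Pd1.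

The forecaster, shown only the drawing, saw a cationic palladium centre held by a negatively charged boronate and judged that the ring of Pd1, O6, B3 and C4 needed little reorganisation. The forecaster reasoned that the electron-poor nitro ring system on C2 made Pd1 more electrophilic, while the electron-rich thienyl group carried a good share of the negative charge and ought to migrate readily. With the phosphine and C2 as spectators and O6 staying on the metal, the forecaster pictured C4 sliding from boron to metal with some help from the ring's electrons, and called for a low barrier. The forecaster also took the step to be strongly downhill, as the separated charges vanished, a true metal-carbon bond formed and boron returned to a neutral planar shape. Against that gain the forecaster set the cost of placing both carbon groups side by side and of weaker donation from O6. The saddle point was placed early to middle, with the metal and C4 already almost bonded and the bond from C4 to boron only partly stretched.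

Now for the calculation. Counting starts at the starting form, in gas-phase electronic energy. The step takes a climb of 8.6 kcal/mol to the saddle point. The barrier rests on one starting conformer. The forecast of 7.0 kcal/mol for the barrier turned out 1.6 kcal/mol too low. Counted from the start, the final form is 4.6 kcal/mol lower, and the profile also holds a return barrier of 13.2 kcal/mol. The guess for end minus start, -20.0 kcal/mol, proved 15.4 kcal/mol too low.

How far has the carbon travelled at the top? Pd1-C4 is 2.28 Å at the outset, 2.13 Å at the top and 2.03 Å at the finish. On the forming bond at the transition state the forecaster said 2.25 Å, which is 0.12 Å too long. C4-B3 moves from 1.66 Å at the outset to 1.98 Å at the top. The forecast of 1.85 Å for the breaking bond at the saddle point lay 0.13 Å too short. What about the oxygen that stays on the metal? Pd1-O6 moves from 2.13 Å at the outset to 2.15 Å at the top, and at the top B3-O6 reads 1.48 Å; it is 1.54 Å at the outset and 1.40 Å at the finish. The angle C4-Pd1-O6 runs from 70° at the outset to 79° at the top and to 86° at the finish. Which groups face each other around the metal? At the top the four atoms on Pd1 pair off, C4 across from P5 and O6 across from C2. The potential was trained to match ωB97M-V/def2-TZVPD. Pd1-P5 stands at 2.32 Å at the top, against 2.28 Å at the outset and 2.38 Å at the finish. Only this one step of the cycle was calculated.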